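What has to happen to the bonds in `O=[C:4]1[CH2:5][CH:9]=[CH:3][C@H:7](c2ccccn2)[O:6]1>>O=[C:4]=[O:6].c1ccc(/[CH:7]=[CH:3]/[CH:9]=[CH2:5])nc1`?

Two bonds have to break, C5-C4 and C7-O6, and both belong to the ring of the reactant. The step drawn here, read from left to right, is a retro-hetero-Diels-Alder loss of carbon dioxide from a 3,6-dihydro-2-pyranone to a diene. The reactant `O=[C:4]1[CH2:5][CH:9]=[CH:3][C@H:7](c2ccccn2)[O:6]1` has a six-membered ring of five carbons and one oxygen, closed by the ester link from the carbonyl carbon C4 to O6. C4 also carries an exocyclic oxygen, C5 is a methylene between C4 and C9, C9 and C3 share the ring double bond, and C7 carries one hydrogen and a pyridine ring, joined through the carbon beside the pyridine nitrogen. C7 is the stereocentre of the drawing. Carbon dioxide `O=[C:4]=[O:6]` is C4 with its two oxygens, and O6-C4 rises to a double bond. The carbons C5, C9, C3 and C7 make up the chain of the diene `[CH2:5]=[CH:9]/[CH:3]=[CH:7]/c1ccccn1`: C5-C9 rises to a double bond, C3-C7 rises to a double bond, and C9-C3 drops to a single bond. The pyridine ring stands on C7, C5 is the methylene end, and the C3-C7 double bond is drawn trans.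

Nothing was optimised in a solvent model: the gas-phase geometries are kept, and the energy in such a model is computed on them as they are; the barriers told here are electronic energies, all at B3LYP-D3(BJ)/def2-SVP; the zero of every barrier is the reactant at its lowest located minimum. In a conductor-like polarizable continuum model of acetonitrile this step's barrier is 28.3 kcal/mol; in the SMD (solvation model based on density) continuum model of acetonitrile it is 28.9 kcal/mol; the shift with the change of model is +0.6 kcal/mol. Among the steps counted for the class, 493 in all, the shifts centre on a median of +0.7 kcal/mol, with eight of ten inside +0.3 kcal/mol to +1.1 kcal/mol; this step, itself counted, lies within that span. When a further step of the class is taken up, the estimate of the barrier in the SMD model of acetonitrile is the value in the conductor-like model of acetonitrile plus 0.7 kcal/mol; the margin on that is 0.4 kcal/mol (so far does the span reach from its median); the margin is on the shift alone, not on how true either model is; the margin of this class is larger than half of its median shift (0.4 kcal/mol against 0.7 kcal/mol): in eight of ten counted steps the barrier shifts the same way, by +0.3 kcal/mol at one end and +1.1 kcal/mol at the other. This step's barrier by the rule is 28.3 kcal/mol plus 0.7 kcal/mol, which is 29.0 kcal/mol, and the calculation in the SMD model of acetonitrile has 28.9 kcal/mol; the two lie 0.1 kcal/mol apart, inside the margin; the barrier in the conductor-like model of acetonitrile, left as it is, lies 0.6 kcal/mol from the value computed in the SMD model of acetonitrile. On the same geometries the more reliable ωB97M-V/def2-TZVP puts this step's gas-phase barrier 7.3 kcal/mol higher than B3LYP-D3(BJ)/def2-SVP does.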